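`CC[C@@H]1[C@@H](C(=O)OC)[C@:3]2(C)[N:1]=[N:2][C@H:9]1[N:4]=[N:8]2>>CC[C@@H]1[C@@H](C(=O)OC)[C:3](C)=[N:1][N:2]=[CH:9]1.[N:4]#[N:8]`

`COC(=O)[C@H]1[C@H]([N+](=O)[O-])[C@@H:9]2[N:2]=[N:1][C@@:3]1(C)[N:8]=[N:4]2>>COC(=O)[C@H]1[C@H]([N+](=O)[O-])[CH:9]=[N:2][N:1]=[C:3]1C.[N:4]#[N:8]`

One class holds both reactions shown: taken from left to right as drawn, either one is a retro-Diels-Alder loss of dinitrogen from the bridged adduct of an azine and an alkene or allene.

In the ethyl member and the nitro member alike, the left-hand side holds the same bridged frame and the right-hand side the same dinitrogen. Each left-hand side is one bicyclic molecule. Its bridgehead carbons are C3, which carries a methyl group, and C9, which carries a hydrogen. Three bridges join them: N1 and N2 doubly bonded to each other, N4 and N8 doubly bonded to each other, and a bridge of two carbons. Of those two carbons, the one bonded to C3 carries the methyl ester group. Each right-hand side has two molecules. One is a six-membered ring with two nitrogens side by side. It is built from C3, N1, N2, C9 and the two bridge carbons. The other is dinitrogen, made of N4 and N8.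

Gone from the right-hand side are the single bonds C3-N8 and N4-C9. C3-N1 rises to a double bond, C9-N2 rises to a double bond, N2-N1 drops to a single bond, and N8-N4 rises to a triple bond.

The changed group sits on the bridge carbon bonded to C9: an ethyl group in the ethyl member, a nitro group in the nitro member. It is next to C9, and two bonds along the carbon bridge from C3, on both sides of each reaction. The carbon that carries it has no bond that changes.

Lower means further towards the negative; at 1.0 kcal/mol or less apart, two reaction energies are too close to call; reactants and products keep their gas-phase structures, and the solvent model is applied to these in a single-point calculation; only the medium changes; the reaction energies stay electronic and at B3LYP-D3(BJ)/def2-SVP; both reaction energies are defined alike: the difference between the separate, relaxed molecules of the two sides, with the left-hand side subtracted.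

The reaction energies in the gas phase are -32.2 kcal/mol (the ethyl member) and -35.6 kcal/mol (the nitro member), so that the nitro member lies 3.4 kcal/mol lower.

The ethyl member has a reaction energy of -32.6 kcal/mol in a conductor-like polarizable continuum model of acetonitrile, the nitro member one of -36.4 kcal/mol; the two differ by 3.8 kcal/mol, with the nitro member the lower.

The difference, the nitro member's reaction energy less the ethyl member's, is what a formal exchange would cost or give: the nitro member's reaction forwards together with the ethyl member's backwards.

Putting the conductor-like model of acetonitrile in place of the gas phase shifts the ethyl member's reaction energy by -0.4 kcal/mol and the nitro member's by -0.8 kcal/mol; with its sign, the difference is -3.4 kcal/mol before and -3.8 kcal/mol after the change, 0.4 kcal/mol apart.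

From 385 reactions of this class 416 pairs were formed and counted: signs aside, the median is 2.4 kcal/mol for a reaction energy's shift and 0.3 kcal/mol for a difference's change, and 0.7 kcal/mol bounds the change in eight pairs out of ten; a lower member can be named in the gas phase in 191 pairs: in the conductor-like model of acetonitrile the same member is lower in 157, the other in none, and the call is too close in 34; this pair was itself counted for the class.

For one more pair from the class, take the difference in the conductor-like model of acetonitrile to be its value in the gas phase: within 0.7 kcal/mol of that value eight times out of ten; the ranking is kept in 157 of 191 ranked pairs; for a single reaction energy the median shift is 2.4 kcal/mol: at least twice a difference's 0.3 kcal/mol; the accuracy of the continuum model is not what these counts test.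

This pair: a change of 0.4 kcal/mol in the difference, within the 0.7 kcal/mol that covers eight pairs in ten; the ranking is the same both times: the nitro member lies lower in the gas phase and in the conductor-like model of acetonitrile.

How often such an estimate holds was counted on some computed cases of the class; for further cases it may hold less often.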